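Read off `C[CH:9]=[C:7]=O.C1C[CH:3]=[CH:1]1>>C[C@H:9]1[C:7](=O)[C@H:1]2CC[C@@H:3]12`, the bonds to make are C9-C3 and C7-C1, and C9-C7 and C1-C3 each drop to a single bond. As drawn, from left to right, this step is a [2+2] cycloaddition of a ketene with an alkene to a cyclobutanone. Two molecules stand on the left. The first, `C[CH:9]=[C:7]=O`, is methylketene: C7 is double-bonded to C9 and to the oxygen, and C9 bears a methyl group and one hydrogen. The second, `[CH:3]1=[CH:1]CC1`, is cyclobutene, a four-membered ring in which C1 and C3 are the two alkene carbons, each with one hydrogen, and two methylene groups complete the ring. One molecule stands on the right, `C[C@H:9]1[C:7](=O)[C@H:1]2CC[C@H:3]21`, a bicyclic ketone made of two four-membered rings that share C1-C3. The cyclobutanone ring runs through C9, C7, C1 and C3, with C7 as its carbonyl carbon. The other ring holds C1, C3 and the two methylene groups. The drawing fixes the configuration at C9, C1 and C3. Only the level of the energy changes: the geometries are those of B3LYP-D3(BJ)/def2-SVP; the energies are electronic, in the gas phase; each reaction energy is taken between the separate, relaxed molecules of the two sides. At B3LYP/def2-SVP this step's reaction energy is -26.2 kcal/mol; at B3LYP-D3(BJ)/def2-SVP it is -32.4 kcal/mol: a shift of -6.2 kcal/mol. For this class (85 counted steps), the median shift is -6.2 kcal/mol, with eight of ten between -7.5 kcal/mol and -5.0 kcal/mol; this step is among those counted and lies inside that span. For a further step in this class, the estimate of the reaction energy at B3LYP-D3(BJ)/def2-SVP is the value at B3LYP/def2-SVP less 6.2 kcal/mol, usually to within 1.3 kcal/mol, as far as that span reaches from the median; it is the shift's spread that the margin measures: how near either level comes to the true value is another matter. On this step -26.2 kcal/mol less 6.2 kcal/mol gives -32.4 kcal/mol, which is the value computed at B3LYP-D3(BJ)/def2-SVP to the tenth.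

How often such an estimate holds was counted on some computed cases of the class; for further cases it may hold less often.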